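In `C[CH:1]=[N+:8]=[N-:9].CN(C)C(=O)[C:2]#[N:7]>>CN(C)C(=O)[C:2]1=[N:7][N:9]=[N:8][C@@H:1]1C` the bonds that have to be made are C1-C2 and N9-N7. As drawn, from left to right, this step is a 1,3-dipolar cycloaddition of a diazo compound to a cyano group. The left side holds two separate molecules. One is diazoethane: C1 bears the methyl group and is doubly bonded to N8, the middle nitrogen of the chain, which carries a formal positive charge, and the terminal N9 carries a formal negative charge. The other is a dimethylamide whose carbonyl carbon bears the cyano group, with C2 as the cyano carbon and N7 as the cyano nitrogen, joined by a triple bond. The right side holds one molecule without formal charges, built on a five-membered ring of C1, C2, N7, N9 and N8. Both new bonds run between the two starting molecules, one from each end of the diazo chain. No bond is lost outright: C1-N8 drops to a single bond, and C2-N7, triple on the left, is a double bond on the right. C1 is a stereocentre in the product, drawn as a single enantiomer. Neither N7 nor N9 bears a substituent outside the ring. The class is one in which two molecules become one; a single level serves throughout, B3LYP-D3(BJ)/def2-SVP in the gas phase, for geometries and harmonic frequencies too; both reaction energies are taken between the separate, relaxed molecules of the two sides, the reactant side's energy being taken off the product side's. The electronic reaction energy of this step, -17.9 kcal/mol, becomes -13.6 kcal/mol with zero-point energy: the correction amounts to +4.3 kcal/mol. Every vibration keeps some energy even at absolute zero, its zero-point energy; one molecule made from two has more vibrations than the two had together. Leaving the class aside and counting all 22,029 computed steps in which two molecules become one, none larger than 28 non-hydrogen atoms, +4.5 kcal/mol is the median correction, and from +3.4 kcal/mol to +5.6 kcal/mol lie four in five; without a class to go by, the estimate is the electronic reaction energy plus 4.5 kcal/mol, give or take 1.1 kcal/mol. That count is mostly of cycloadditions, though, and a whole class of any kind can lie outside its margin. Narrowed to this class (63 counted steps) the median correction is +4.0 kcal/mol and four in five fall between +3.2 kcal/mol and +4.6 kcal/mol; this step's own correction lies inside that range. With the class known, add 4.0 kcal/mol to a further step's electronic reaction energy to get the one with zero-point energy, with a margin of 0.8 kcal/mol, that range's farthest reach from its median; what the margin covers is the correction's spread, not the error of a reaction energy. On this step the coarser rule gives -13.4 kcal/mol against -13.6 kcal/mol computed: 0.2 kcal/mol apart, inside the coarser rule's margin of 1.1 kcal/mol. The class's rule, worked likewise: -17.9 kcal/mol plus 4.0 kcal/mol gives -13.9 kcal/mol, 0.3 kcal/mol from the computed -13.6 kcal/mol, inside the class's margin of 0.8 kcal/mol; on this step the rule by the count of molecules is the closer of the two.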